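Beside the moving bond of compound P, `[c:3]1([NH:2][C:5](=[O:1])C2(CCCC2)NC(=O)Nc2ccc(cc2)Br)cnn(C(C)C)c1`, the nitrogen N2 holds H2 and the pyrazole ring carbon C3, while the carbonyl carbon C5 holds O1 and a cyclopentane ring carbon. In compound Q, `c12c(nc(c([C@@H:13](C(=O)C(=O)OC)[C:7](=[O:6])[C:9]([NH:10][c:12]3cccc(c3)C(=O)C)=[O:11])n1)O)cccc2`, the nitrogen N10 holds H10 and the benzene ring carbon C12, while the carbonyl carbon C9 holds O11 and C7, a ketone carbon whose oxygen is O6. In each the step is a turn about the bond from carbon to nitrogen in an N-aryl amide. Read the drawings side by side: each nitrogen has one hydrogen and one aromatic ring carbon, each carbonyl carbon has its oxygen, and the difference at the moving part lies in the remaining neighbour, a saturated ring carbon in compound P and a ketone carbon in compound Q. The molecules differ in more than the groups next to the axis. Compound P has an isopropyl group on its pyrazole ring, and its cyclopentane ring carbon also holds a urea nitrogen that leads to a bromophenyl ring. Compound Q has an acetyl group meta to N10 on its benzene ring, and C7 is bonded to C13, which holds one hydrogen, a hydroxyquinoxaline ring and a methyl oxalyl chain. OrbMol v2 (a neural network potential) supplied the coordinates and energies. Take compound P first and keep your eye on the atoms around N2, noting that C3 has a further ring carbon on each side and that the ring nitrogens lie beyond those. C3 and H2 of compound P trade places: C3 is on the side of O1 in the first minimum, H2 in the second minimum. In the first minimum C5-N2 of compound P is 1.35 Å, at the saddle point 1.44 Å, in the second minimum 1.37 Å. A turn about C3-N2 of compound P comes with the motion. OrbMol v2 was trained to match ωB97M-V in def2-TZVPD. Now go to compound Q, where the atoms to watch are of the same kind plus one extra, the ketone oxygen on the carbon next door to the amide carbonyl. C12 and H10 of compound Q trade places: C12 is on the side of O11 in the first minimum, H10 in the second minimum. In the first minimum the torsion angle O11-C9-N10-H10 of compound Q is about 180°, at the saddle point 68°, in the second minimum about 5°. The torsion angle O11-C9-N10-C12 of compound Q goes from about 0° in the first minimum to -66° in the transition state and to about -170° in the second minimum. At the saddle point both groups on N10 of compound Q lean toward O11, one on each face of the carbonyl plane. C9-N10 of compound Q moves from 1.35 Å through 1.42 Å at the saddle to 1.35 Å. The total of the bond angles around N10 of compound Q goes from 360° in the first minimum to about 345° at the transition state and to 360° in the second minimum. At the transition state C9-O11 of compound Q comes to 1.20 Å; it is 1.22 Å in the first minimum and 1.22 Å in the second minimum. Now look back at the atom we flagged on C7. In the first minimum H10···O6 of compound Q is 2.2 Å, at the transition state 3.4 Å, in the second minimum 3.8 Å. At the transition state the departure from flat about C7-C9 of compound Q comes to about 10°; it is about 5° in the first minimum and about 35° in the second minimum. A turn about N10-C12 of compound Q comes with the motion. With the motions in hand, we can turn to the cost. Barriers count from the starting minimum, as gas-phase electronic energy. The calculation finds a 16.2 kcal/mol barrier for compound P and a 22.1 kcal/mol barrier for compound Q. One starting conformer of each molecule was followed. Both paths keep every bond of the drawing intact, from start to end. The step of compound P ends 4.5 kcal/mol above its start. One saddle point was computed in each molecule, and others may exist. The second minimum of compound Q sits 6.0 kcal/mol above the first, leaving a return barrier of compound Q of 16.1 kcal/mol. Which of the two amides costs the steeper climb, as you asked? From compound P to compound Q the barrier goes up by 5.9 kcal/mol.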